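The structures as drawn show a linear three-atom unit, carbon, nitrogen and oxygen, with a formal positive charge on nitrogen and a formal negative charge on oxygen, and a vinyl group attached to its carbon end. The other molecule is a terminal alkene in which one carbon carries a methyl group and a fluorine while the other is an unsubstituted methylene end. To fix the names, partner A is `C=C[C:8]#[N+:2][O-:9]`, which bears N2, C8 and O9, and partner B is `[CH2:1]=[C:7](C)F`, which bears C1 and C7. The labelled reaction is `C=C[C:8]#[N+:2][O-:9].C[C:7](F)=[CH2:1]>>C=C[C:8]1=[N:2][O:9][CH2:1][C@:7]1(C)F`.

The product `C=C[C:8]1=[N:2][O:9][CH2:1][C@:7]1(C)F` contains a five-membered ring, so two new bonds are needed. C8-C7 forms between the carbon bearing the vinyl group and the carbon bearing methyl and fluorine. O9-C1 forms between the oxygen and the methylene end. In the drawing, C8-N2 drops to a double bond and C7-C1 drops to a single bond. The vinyl group stays outside the ring, and C7 becomes a stereocentre with four different neighbours.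

Several questions are open at this point. Do the two new bonds close in one event or in two? How long are they at the saddle point, and where between reactants and product does that point lie? On the course of the path, along the path the bonds change in one stage. The reacting atoms form a ring of five atoms at the saddle point, and the optimised structure there has C8-C7 at 2.16 Å and O9-C1 at 2.28 Å at the transition state. For reference, the ring of the product holds C8-C7 at 1.52 Å at the product end of the path and O9-C1 at 1.44 Å.

How far has each bond come in electronic terms? A convention is needed here: by bond order is meant the Wiberg bond order in the IAO basis, by charge the IAO charge, at B3LYP-D3(BJ)/def2-SVP. On that footing, C8-C7 has made 33% of its change in bond order at the transition state, and O9-C1 has made 27% of its change in bond order. As to its place along the path, the transition state is early.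

Which partner gives electrons to the other? The frontier orbitals address one side of this question: the gap from the HOMO of partner B to the LUMO of partner A at B3LYP-D3(BJ)/def2-SVP, 5.4 eV, is smaller than the gap from the HOMO of partner A to the LUMO of partner B at B3LYP-D3(BJ)/def2-SVP, 7.2 eV. The charges address the other side, and in the calculation partner A has taken up 0.04 e of charge at the transition state.

What does it cost to bring each partner into shape? Before any energy is quoted, the convention must be stated: unless something else is named, an energy here is an electronic energy with zero-point energy at ωB97M-V/def2-TZVP on geometries from B3LYP-D3(BJ)/def2-SVP in the gas phase, and a barrier is counted from the complex of the two partners. In the distortion analysis, the electronic distortion energy of partner A at B3LYP-D3(BJ)/def2-SVP in the gas phase, 22.7 kcal/mol, is larger than that of partner B, 8.2 kcal/mol.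

How high, then, is the climb from the complex, and how does the value depend on the functional? The answer is that with the saddle point and the minima on both sides kept as optimised at B3LYP-D3(BJ)/def2-SVP, the barrier in electronic energy with zero-point energy above the complex of the two partners in the gas phase comes to 21.5 kcal/mol at B3LYP-D3(BJ)/def2-SVP, 26.4 kcal/mol at M06-2X/def2-TZVP, 24.2 kcal/mol at ωB97X-D/def2-SVP, 25.2 kcal/mol at ωB97X-D/def2-TZVP and 23.9 kcal/mol at ωB97M-V/def2-TZVP. Where does the step end? The ring closure is computed to finish with a reaction energy in electronic energy with zero-point energy between the minima at the two ends of the path at ωB97M-V/def2-TZVP//B3LYP-D3(BJ)/def2-SVP in the gas phase that comes to -38.2 kcal/mol.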